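How close can someone get to the barrier and the transition state of this step from the structures alone?

Let us start with what the forecaster had in front of it and what it lacked. It could see the structures, the bonds that change, the level, the medium and what was being asked. It could see no number of the calculation. What lay before it was this step: `C/[N:8]=[N+:1](\C)[N-:9]C.C[CH:7]=[CH2:4]>>C[N:8]1[N:1](C)[N:9](C)[C@H:7](C)[CH2:4]1`. As drawn, from left to right, this step is a 1,3-dipolar cycloaddition of an azimine to an alkene. Partner A is `C/[N:8]=[N+:1](\C)[N-:9]C`, which bears N1, N8 and N9, and partner B is `[CH2:4]=[CH:7]C`, which bears C4 and C7.

Read the drawing slowly. The three nitrogens of partner A form a chain that runs N8, N1, N9. N1 stands in the middle, carries the formal positive charge and bears a methyl group. N8 is joined to N1 by a double bond, N9 carries the formal negative charge, and each of these ends bears a methyl group as well. Partner B has a double bond between C4 and C7. C7 bears the methyl group, and C4 is the methylene end. Two bonds form, N8-C4 and N9-C7. The product is a five-membered ring that runs N8, N1, N9, C7, C4 and back to N8. C4-C7 drops to a single bond, and so does N8-N1.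

From there the forecaster began to reason. It reasoned that a dipole of three nitrogens with an anionic end would have a high-lying occupied orbital. The forecaster thought this orbital would pair reasonably well with partner B, even with an unactivated alkene. It therefore expected a barrier lower than a pericyclic step between two neutral, unactivated partners would usually show. The forecaster reasoned that the methyl group on C7 would hinder the approach of N9. It expected N8-C4, at the unsubstituted carbon, to be shorter than N9-C7 at the transition state. The forecaster reasoned that gaining two sigma bonds for two pi bonds would make the step strongly exothermic. It concluded that the transition state should come early, with both forming bonds still long.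

Now we can turn to the calculation and take one question at a time. How high is the climb? We need the convention before any energy: unless something else is named, an energy here is an electronic energy at ωB97X-D/def2-TZVP on geometries from B3LYP-D3(BJ)/def2-SVP in the gas phase, and a barrier is counted from the separated molecules. The geometry method on its own gives a barrier of 16.5 kcal/mol in electronic energy above the separated molecules at B3LYP-D3(BJ)/def2-SVP in the gas phase. Next to it stands a barrier of 23.0 kcal/mol in electronic energy above the separated molecules at ωB97X-D/def2-TZVP//B3LYP-D3(BJ)/def2-SVP in the gas phase. The blind forecast of 13.0 kcal/mol for the barrier in electronic energy above the separated molecules at ωB97X-D/def2-TZVP//B3LYP-D3(BJ)/def2-SVP in the gas phase lies 10.0 kcal/mol under the calculated value. For the step from end to end, the calculation has a -30.1 kcal/mol reaction energy in electronic energy between the separate, relaxed molecules of the two sides at ωB97X-D/def2-TZVP//B3LYP-D3(BJ)/def2-SVP in the gas phase.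

What does it cost to bend the partners into their transition-state shapes? The electronic distortion energy of partner A at B3LYP-D3(BJ)/def2-SVP in the gas phase, 21.2 kcal/mol, is larger than that of partner B, 11.2 kcal/mol. Set beside these stands an electronic interaction energy of -15.8 kcal/mol between the two distorted partners at the transition state at B3LYP-D3(BJ)/def2-SVP in the gas phase. A look at the frontier orbitals comes next. Partner A has the HOMO of partner A at -5.6 eV at B3LYP-D3(BJ)/def2-SVP and the LUMO of partner A at -0.5 eV at B3LYP-D3(BJ)/def2-SVP. Partner B has the HOMO of partner B at -7.0 eV at B3LYP-D3(BJ)/def2-SVP and the LUMO of partner B at 0.4 eV at B3LYP-D3(BJ)/def2-SVP. Across the two pairings, the gap from the HOMO of partner A to the LUMO of partner B at B3LYP-D3(BJ)/def2-SVP, 6.0 eV, is smaller than the gap from the HOMO of partner B to the LUMO of partner A at B3LYP-D3(BJ)/def2-SVP, 6.5 eV.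

Next comes the geometry of the saddle point, one forming bond at a time. The optimised structure has N8-C4 at 2.08 Å at the transition state. The forecast of 2.20 Å for N8-C4 is 0.12 Å longer than the calculated value and counts as a hit. The second new bond stands at N9-C7 at 2.18 Å. The forecast of 2.35 Å for N9-C7 is 0.17 Å longer than the calculated value. For scale, the path ends with N8-C4 at 1.46 Å at the product end of the path and N9-C7 at 1.49 Å.

How far have the bonds come by the saddle point? One definition is needed here: by bond order is meant the Wiberg bond order in the IAO basis, by charge the IAO charge, at B3LYP-D3(BJ)/def2-SVP. The two partners carry a net charge of 0.02 e on partner A at the transition state and a net charge of -0.02 e on partner B at the transition state. The new bonds appear as N8-C4 with a bond order of 0.43 at the transition state and N9-C7 with a bond order of 0.39. The bonds of the starting partners appear as N8-N1 with a bond order of 1.25, C4-C7 with a bond order of 1.48 and N1-N9 with a bond order of 1.27. In terms of progress, N8-C4 has made 43% of its change in bond order, and N9-C7 has made 40% of its change in bond order. On average the two forming bonds stand at 42% of their change in bond order. The structure also has a synchronicity of 0.96 at the transition state. At the transition state, N8-C4 and N9-C7 are about equally far along. The path has a single stage. As to the position of the transition state along the path, the blind forecast that the transition state would be early does not hold: this is a central transition state.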